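The bonds that have to be made and broken can be read from the labels of the step as drawn: `CC(=O)O/[CH:5]=[CH:2]/[CH:4]=[CH2:3].CC(=O)OC[CH:9]=[O:8]>>CC(=O)OC[C@@H:9]1[CH2:3][CH:4]=[CH:2][C@H:5](OC(C)=O)[O:8]1`. Two bonds form, C3-C9 and C5-O8. The methylene end of the diene, C3, joins the carbonyl carbon C9 of the partner. The other end of the diene, C5, which carries the acetoxy group, joins the carbonyl oxygen O8. C9-O8, C3-C4 and C2-C5 each drop to a single bond, and C4-C2 rises to a double bond. The product is a ring of six atoms, O8, C9, C3, C4, C2 and C5, with the acetoxymethyl group on C9 and the acetoxy group on C5.

The step drawn here, read from left to right, is a hetero-Diels-Alder reaction of a diene with a heterodienophile.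

The saddle point and the minima on both sides were optimised at B3LYP-D3(BJ)/def2-SVP in the gas phase. The saddle point is endo, with the acetoxymethyl group as the reference group, and the reacting atoms there form a ring of six atoms. Every other level in this discussion is a single point on those geometries. The discussion covers this one saddle point and the levels named for it, and it passes no judgement among them. Two questions are open. How high does the barrier stand at each level, and what does the reaction energy come to? How far does each barrier lie from the one at the level of the optimisation?

Unless something else is named, barriers are counted from the separated molecules and given in electronic energy, in the gas phase, at B3LYP-D3(BJ)/def2-SVP. At the level of the optimisation, the calculation gives a barrier of 15.1 kcal/mol at B3LYP-D3(BJ)/def2-SVP in the gas phase, in electronic energy, above the separated molecules. The step itself comes with a reaction energy of -32.9 kcal/mol at B3LYP-D3(BJ)/def2-SVP in the gas phase, in electronic energy, between the separate, relaxed molecules of the two sides.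

The first single point changes both the functional and the basis set. It yields a barrier of 18.7 kcal/mol at PBE0-D3(BJ)/def2-TZVP//B3LYP-D3(BJ)/def2-SVP in the gas phase, in electronic energy, above the separated molecules. For the step as a whole, the same single points give a reaction energy of -34.2 kcal/mol at PBE0-D3(BJ)/def2-TZVP//B3LYP-D3(BJ)/def2-SVP in the gas phase, in electronic energy, between the separate, relaxed molecules of the two sides. As for the shift, in electronic energy in the gas phase, the change from B3LYP-D3(BJ)/def2-SVP to PBE0-D3(BJ)/def2-TZVP//B3LYP-D3(BJ)/def2-SVP raises the barrier, counted from the separated molecules, by 3.6 kcal/mol.

The second single point keeps the basis set of the optimisation and changes the functional. Here the saddle point stands at a barrier of 18.8 kcal/mol at ωB97X-D/def2-SVP//B3LYP-D3(BJ)/def2-SVP in the gas phase, in electronic energy, above the separated molecules. The two sides of the step are separated by a reaction energy of -38.6 kcal/mol at ωB97X-D/def2-SVP//B3LYP-D3(BJ)/def2-SVP in the gas phase, in electronic energy, between the separate, relaxed molecules of the two sides. The shift is this: in electronic energy in the gas phase, the change from B3LYP-D3(BJ)/def2-SVP to ωB97X-D/def2-SVP//B3LYP-D3(BJ)/def2-SVP raises the barrier, counted from the separated molecules, by 3.7 kcal/mol.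

The third single point keeps that functional and changes the basis set. It places the saddle point at a barrier of 22.3 kcal/mol at ωB97X-D/6-311+G(d,p)//B3LYP-D3(BJ)/def2-SVP in the gas phase, in electronic energy, above the separated molecules. For the two sides of the step it yields a reaction energy of -32.7 kcal/mol at ωB97X-D/6-311+G(d,p)//B3LYP-D3(BJ)/def2-SVP in the gas phase, in electronic energy, between the separate, relaxed molecules of the two sides. Finally, in electronic energy in the gas phase, the change from B3LYP-D3(BJ)/def2-SVP to ωB97X-D/6-311+G(d,p)//B3LYP-D3(BJ)/def2-SVP raises the barrier, counted from the separated molecules, by 7.2 kcal/mol.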